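Two bonds have to be made in `[CH:3]#[N+:5][NH-:2].CC(C)C[C:6]#[CH:9]>>CC(C)C[c:6]1[cH:3][n:5][nH:2][cH:9]1`: C3-C6 and N2-C9. No bond has to be broken outright. Now look at what you are given. In `[CH:3]#[N+:5][NH-:2]` the chain runs C3, N5, N2: C3 and N5 share a triple bond, N5 bears the positive formal charge, and N2 bears the negative one along with its hydrogen. In `[CH:9]#[C:6]CC(C)C` the triple bond joins C6 and C9; C9 is the terminal carbon with its hydrogen, and C6 carries the branched alkyl chain. The step drawn here, read from left to right, is a 1,3-dipolar cycloaddition of a nitrile imine to an alkyne.

C3 and N2 are the two ends of the three-atom chain, and C6 and C9 are the two ends of the triple bond. C3 has to reach C6 and N2 has to reach C9, so a ring closes. On the right of the drawing you find that five-membered ring, running C6, C3, N5, N2, C9, with the alkyl chain still on C6 and the hydrogen still on N2. C3-N5, N5-N2 and C6-C9 stand in that ring as well.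

That much you can read off the drawing. What you cannot read off is how high the path climbs and where its transition state lies. For every number that comes next, the level is B3LYP-D3(BJ)/def2-SVP in the gas phase, the energies are given in electronic energy and a barrier is counted from the complex of the two partners, unless something else is named. Also, charges are IAO charges and bond orders are Wiberg bond orders in the IAO basis. Along the path the bonds change in one stage.

Put your eye on C3 and C6, and on N2 and C9. On the computed path, 1% into the stretch of the path in which the bonds change, the electronic energy at B3LYP-D3(BJ)/def2-SVP in the gas phase stands at 11.6 kcal/mol above the complex of the two partners; C3-C6 is 2.59 Å long (bond order 0.08), N2-C9 is 2.62 Å long (0.07).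

How high is the climb? The calculation finds a 14.9 kcal/mol barrier at B3LYP-D3(BJ)/def2-SVP in the gas phase, in electronic energy, above the complex of the two partners. Beside it stands a 15.7 kcal/mol barrier at ωB97M-V/def2-TZVP//B3LYP-D3(BJ)/def2-SVP in the gas phase, in electronic energy, above the complex of the two partners.

Where does the transition state lie? 22% of the stretch of the path in which the bonds change lies before the transition state.

And how far have the forming bonds come there? Early or late is judged here by the bond orders: on average the two forming bonds have come 17% of their way at the transition state (early under 40%, late over 60%), which makes it early; the place on the way, in per cent of the stretch, is a second measure.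

Turn once more to C3-C6 and N2-C9. In the calculation, 74% into the stretch of the path in which the bonds change, the electronic energy at B3LYP-D3(BJ)/def2-SVP in the gas phase stands at 45.4 kcal/mol below the complex of the two partners; C3-C6 is 1.59 Å long (bond order 1.04), N2-C9 is 1.83 Å long (0.91). As computed, at 74% of that stretch the path is not yet at its end: the energy there lies 55.4 kcal/mol above the minimum at the product end of the path. The calculation gives a reaction energy of -100.8 kcal/mol at B3LYP-D3(BJ)/def2-SVP in the gas phase, in electronic energy, between the minima at the two ends of the path.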